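`CO[C:6]1=[CH:8][C:2](=O)[C@H:3]1c1ccoc1`

C2-C3 is the one bond that has to break in `CO[C:6]1=[CH:8][C:2](=O)[C@H:3]1c1ccoc1>>CO/[C:6]([CH:8]=[C:2]=O)=[CH:3]/c1ccoc1`, and no two atoms that stand apart in the reactant have to be joined. As drawn, from left to right, this step is an electrocyclic ring opening of a cyclobutenone to a vinylketene. The reactant has a four-membered carbon ring made of C2, C3, C6 and C8. C2 is the ketone carbon of the ring and carries the carbonyl oxygen. C3 is the saturated ring carbon: it bears one hydrogen and a furan ring, joined through a furan carbon that is not next to the furan oxygen, and it is a stereocentre as drawn. C6 carries a methoxy group and has a double bond to C8, which bears one hydrogen. Breaking C2-C3 opens the four-membered ring. C2-C8 rises to a double bond, and C2 now has double bonds to both the oxygen and C8, the ketene unit of the open chain. C6-C3 rises to a double bond, and C8-C6 drops to a single bond. C3 is no longer a stereocentre, and across the new C6-C3 double bond the methoxy group and the furan ring are drawn trans. The geometries come from B3LYP-D3(BJ)/def2-SVP; the barriers, electronic energies in the gas phase, count from the minimum at the reactant end of the path. +1.1 kcal/mol: by so much this step's barrier moves from M06-2X/def2-TZVP, 26.8 kcal/mol, to ωB97M-V/def2-TZVP, 27.9 kcal/mol. In its class the 127 steps computed alike have a median move of +1.0 kcal/mol; between +0.6 kcal/mol and +1.5 kcal/mol fall eight of ten moves: this step lies inside that span. For a next step computed alike, put the ωB97M-V/def2-TZVP barrier at the M06-2X/def2-TZVP barrier plus the class's median, allowance 0.5 kcal/mol: the sum lay that near in eight of ten or more of the steps counted. The bare distance between this step's two barriers is 1.1 kcal/mol; adding the median gives 27.8 kcal/mol and leaves 0.1 kcal/mol: within the allowance. This step belongs to the 127 steps counted.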